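At the reactant end of the path, the atoms are connected as in the open chain `C[C:1]#[N+:9][N-:5]/[C:6](C)=[N:7]/c1ccccc1F`. C1 carries a methyl group and is joined by a triple bond to N9, which bears a formal positive charge. N9 is bonded to N5, which bears a formal negative charge. N5 is bonded to C6, and C6 carries another methyl group and is joined by a double bond to N7. The phenyl ring on N7 carries a fluorine atom in the ortho position. The step as drawn is `C[C:1]#[N+:9][N-:5]/[C:6](C)=[N:7]/c1ccccc1F>>C[c:1]1[n:9][n:5][c:6](C)[n:7]1-c1ccccc1F`. The step drawn here, read from left to right, is a ring closure of an N-imidoyl nitrile imine to a 4H-1,2,4-triazole. The product is a five-membered ring of three nitrogen atoms and two carbon atoms, uncharged at every atom as drawn. Read along the chain, the atoms run C1, N9, N5, C6, N7. C1 and N7 stand at the two ends of this chain, so C1-N7 forms and closes the ring. This is the one new bond of the drawing. In the ring, N9 lies between C1 and N5, and N5 lies between N9 and C6. N7 lies between C6 and C1 and keeps the fluorophenyl group, which stays outside the ring. Each methyl group stays on its carbon, C1 or C6. N5 and N9 stay bonded to each other and carry no substituent. C1-N9, N5-C6 and C6-N7 become bonds of the ring. Unless something else is named, an energy here is an electronic energy at B3LYP-D3(BJ)/def2-SVP in the gas phase, and a barrier is counted from the minimum at the reactant end of the path. The bond orders are of Wiberg's kind, in the IAO basis. The path runs in one stage. Where does the transition state lie? The transition state comes at 10% of the stretch of the path in which the bonds change. The bond to look at is C1-N7: at 10% of the stretch of the path in which the bonds change the electronic energy at B3LYP-D3(BJ)/def2-SVP in the gas phase is 3.3 kcal/mol above the minimum at the reactant end of the path, with C1-N7 at 2.50 Å (bond order 0.15). How high is the barrier? The climb comes out as a 3.3 kcal/mol barrier in electronic energy above the minimum at the reactant end of the path at B3LYP-D3(BJ)/def2-SVP in the gas phase. Beside it stands a 3.6 kcal/mol barrier in electronic energy above the minimum at the reactant end of the path at ωB97M-V/def2-TZVP//B3LYP-D3(BJ)/def2-SVP in the gas phase. How far has the bond change come at the transition state? Judged by how far the bond change has come at the transition state, 9% (under 40% early, over 60% late), the transition state is early; the per cent of the stretch says where it lies on the way, which is another measure. Where along the stretch does C1-N7 reach the midpoint of its change? C1-N7 is half changed at 55% of the stretch of the path in which the bonds change. C1-N7 is again the bond to look at: at 76% of the stretch of the path in which the bonds change the electronic energy at B3LYP-D3(BJ)/def2-SVP in the gas phase is 20.0 kcal/mol below the minimum at the reactant end of the path, with C1-N7 at 1.71 Å (bond order 0.89). At 76% of that stretch the path is not yet at its end: the energy there lies 31.9 kcal/mol above the minimum at the product end of the path. For the step the calculation finds a reaction energy in electronic energy between the minima at the two ends of the path at B3LYP-D3(BJ)/def2-SVP in the gas phase that comes to -51.9 kcal/mol.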